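On seeing the structures the forecaster thought of a dipolar cycloaddition in which a three-atom unit meets a two-carbon unit. The drawn structures say this much: partner A is `CC(C)(C)OC(=O)[CH:6]=[N+:9]=[N-:8]`, which bears C6, N8 and N9, and partner B is `[CH:5]#[C:4]Br`, which bears C4 and C5. In partner A the chain runs from C6 through N9 to the terminal N8, and C6 also carries the tert-butyl ester group. In partner B the bromine stands on C4, while C5 carries a hydrogen. In the product, `CC(C)(C)OC(=O)[C@H:6]1[CH:5]=[C:4](Br)[N:8]=[N:9]1`, C6-C5 and N8-C4 are new bonds, and a ring of five atoms results.

The forecaster reasoned that the ester group would pull electron density from the dipole, yet that C6 would remain its nucleophilic end. From this it expected the carbon-carbon contact to be the tighter of the two at the saddle point. The forecaster argued that bromine would polarise the alkyne and that C5 would be the more electrophilic and more open carbon. The bromine was thought to stand close to the approaching N8, so the nitrogen-carbon distance should stay noticeably longer than the carbon-carbon one. The forecaster assumed that a cycloaddition of this kind would release energy, and it reasoned that the transition state should therefore come early, with both new bonds still long. For the barrier the forecaster judged that the alkyne would be only weakly activated and that the climb would start from a complex of the two molecules in the gas phase.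

The geometry comes before the energies. The path runs in one stage, and at the saddle point the reacting atoms form a ring of five atoms, with the ester carbonyl group in the s-trans arrangement relative to the C6-N9 bond. In the optimised structure the carbon-carbon contact appears as C6-C5 measuring 2.22 Å at the transition state. On that distance, the forecast of 2.20 Å for C6-C5 came out 0.02 Å too short, which counts as a hit. At the end of the path the same pair of atoms is found as C6-C5 measuring 1.49 Å at the product end of the path. The second contact of the saddle point is N8-C4 measuring 2.32 Å at the transition state. The forecast of 2.50 Å for N8-C4 came out 0.18 Å too long. In the finished ring this contact has become N8-C4 measuring 1.43 Å at the product end of the path.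

How far the bonding has come is a question for bond orders, and a definition is needed: by bond order is meant the Wiberg bond order in the IAO basis, by charge the IAO charge, at B3LYP-D3(BJ)/def2-SVP. The calculation finds a C6-C5 bond order of 0.31 at the transition state and an N8-C4 bond order of 0.25. Within partner B the saddle point shows a C5-C4 bond order of 2.52, and within partner A it shows a C6-N9 bond order of 1.26 and an N9-N8 bond order of 2.33. Expressed as progress, C6-C5 has made 30% of its change in bond order, and N8-C4 has made 23% of its change in bond order. The same analysis yields a synchronicity of 0.87 at the transition state, and on average the two forming bonds stand at 27% of their change in bond order at the transition state. As to the place of the saddle point on the path, the blind forecast that the transition state would be early holds: this is an early transition state.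

Electron flow between the two molecules can be read from the frontier orbitals and the charges. For the orbitals, the gap from the HOMO of partner B to the LUMO of partner A at B3LYP-D3(BJ)/def2-SVP, 5.5 eV, is smaller than the gap from the HOMO of partner A to the LUMO of partner B at B3LYP-D3(BJ)/def2-SVP, 6.7 eV. In the charges, partner A has given up 0.11 e of charge at the transition state.

The energies remain, and their convention is stated once: what follows is electronic energy with zero-point energy at ωB97M-V/def2-TZVP on geometries from B3LYP-D3(BJ)/def2-SVP in the gas phase wherever nothing else is named, with each barrier counted from the complex of the two partners. A decomposition of the climb is available, in which the 18.1 kcal/mol of electronic energy to distort partner A, the 11.0 kcal/mol of electronic energy to distort partner B and the electronic interaction energy of -14.6 kcal/mol between them add up to the barrier of 14.5 kcal/mol in electronic energy above the separated molecules at B3LYP-D3(BJ)/def2-SVP in the gas phase. Between the two ends of the path lies a -44.8 kcal/mol reaction energy in electronic energy with zero-point energy between the minima at the two ends of the path at ωB97M-V/def2-TZVP//B3LYP-D3(BJ)/def2-SVP in the gas phase. The height of the saddle point is a 22.4 kcal/mol barrier in electronic energy with zero-point energy above the complex of the two partners at ωB97M-V/def2-TZVP//B3LYP-D3(BJ)/def2-SVP in the gas phase. Set against this value, the blind forecast of 18.0 kcal/mol for the barrier in electronic energy with zero-point energy above the complex of the two partners at ωB97M-V/def2-TZVP//B3LYP-D3(BJ)/def2-SVP in the gas phase came out 4.4 kcal/mol too low.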